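`CC(=O)[N-:7]/[N+:8](C)=[N:9]/C(F)F.Br[C:4]#[CH:5]>>CC(=O)[N:7]1[N:8](C)[N:9](C(F)F)[C:4](Br)=[CH:5]1`

`CC(=O)[N-:7]/[N+:8](C)=[N:9]/C(F)F.FC(F)(F)[C:4]#[CH:5]>>CC(=O)[N:7]1[N:8](C)[N:9](C(F)F)[C:4](C(F)(F)F)=[CH:5]1`

Each of the two reactions drawn here, read from left to right, is a 1,3-dipolar cycloaddition of an azimine to an alkyne.

The single change between the two structures is the group on C4 of the alkyne: the bromo member carries a bromine atom there, and the trifluoromethyl member carries a trifluoromethyl group. The azimine partner is the same molecule in both, an open chain of three nitrogens. N7 bears an acetyl group and the formal negative charge, N8 bears a methyl group and the formal positive charge, and N9 bears a difluoromethyl group and is double-bonded to N8. In the alkyne, C4 and C5 are joined by a triple bond, and C5 bears a hydrogen.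

In both members two bonds form: N9-C4 joins one end of the nitrogen chain to the substituted alkyne carbon, and N7-C5 joins the other end to the carbon with the hydrogen. No bond breaks as drawn. N9-N8 drops to a single bond, and C4-C5 goes from a triple bond to a double bond. The changed group stands directly on C4, an atom that gains a bond in the reaction.

Each product is a neutral five-membered ring made of N7, N8, N9, C4 and C5, with C4-C5 as its one double bond. The acetyl, methyl and difluoromethyl groups remain on their nitrogens, C4 keeps its bromine atom or trifluoromethyl group, and C5 keeps its hydrogen.

For either member a barrier is the height above the separated molecules; the kind of energy and the medium stay the same throughout: electronic energy, in the gas phase; at 1.0 kcal/mol or less a gap counts as too close to call; the energies at both levels rest on the geometries optimised at B3LYP-D3(BJ)/def2-SVP.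

The barriers at M06-2X/def2-TZVP are 14.9 kcal/mol for the bromo member and 11.5 kcal/mol for the trifluoromethyl member; between the two lies a gap of 3.4 kcal/mol, the trifluoromethyl member being the lower.

At ωB97M-V/def2-TZVP the calculation gives 14.0 kcal/mol for the bromo member and 10.8 kcal/mol for the trifluoromethyl member; between the two lies a gap of 3.2 kcal/mol, the trifluoromethyl member being the lower.

Between M06-2X/def2-TZVP and ωB97M-V/def2-TZVP the two barriers move by -0.9 kcal/mol (the bromo member) and -0.7 kcal/mol (the trifluoromethyl member); taken as the trifluoromethyl member's barrier less the bromo member's, the gap is -3.4 kcal/mol at M06-2X/def2-TZVP and -3.2 kcal/mol at ωB97M-V/def2-TZVP, a move of 0.2 kcal/mol.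

Taking the counted pairs of the class together, 570 pairs of 377 reactions, the median size of a barrier's move is 1.0 kcal/mol, that of a gap's move 0.4 kcal/mol; 0.8 kcal/mol or less holds for eight of ten gaps; among the 402 pairs with a called gap at M06-2X/def2-TZVP the order is the same at ωB97M-V/def2-TZVP for 358, the other way round for none and too close to call for 44; the count holds this pair too.

Should a further pair of this class come up, carry the gap over from M06-2X/def2-TZVP to ωB97M-V/def2-TZVP unchanged and allow 0.8 kcal/mol, which covers eight cases of ten; a single barrier is another matter: its median move, 1.0 kcal/mol, is at least twice the gap's, 0.4 kcal/mol; none of these numbers says how accurate either level is.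

This pair's gap moves by 0.2 kcal/mol, within the 0.8 kcal/mol that eight of ten keep; the order of the two holds, with the trifluoromethyl member the lower at M06-2X/def2-TZVP as at ωB97M-V/def2-TZVP.

How often such an estimate holds was counted on some computed cases of the class; for further cases it may hold less often.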